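`O=[N+]([O-])c1ccc[c:4]([S@+:5]([CH2-:9])[CH2:7][CH3:8])c1`

How do I get from the drawing of this sulfonium ylide to its reaction energy?

Start at the sulfur, S5, which bears a formal plus charge. Next to it, the methylene carbon C9 bears a formal minus charge. An ethyl group is attached to S5 through C7, and its terminal carbon, C8, carries the hydrogen H8 that takes part. The aryl ring is joined to S5 at C4, and a nitro group stands meta to that carbon. The step as drawn is `O=[N+]([O-])c1ccc[c:4]([S@+:5]([CH2-:9])[CH2:7][CH3:8])c1>>O=[N+]([O-])c1ccc[c:4]([S:5][CH3:9])c1.[CH2:7]=[CH2:8]`.

As drawn, from left to right, this step is an alpha',beta elimination of a free sulfonium ylide over five centres, the ylide carbon taking the beta hydrogen, giving an alkene and a sulfide.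

The left side holds one molecule, the ylide, neutral overall with its two opposite formal charges on neighbouring atoms. The right side holds two molecules: the sulfide `[CH3:9][S:5][c:4]1cccc([N+](=O)[O-])c1` and the alkene `[CH2:7]=[CH2:8]`, which is ethene. One bond is new on the product side: H8-C9, which makes C9 a methyl carbon. Two bonds are gone, H8-C8 and C7-S5. C7 and C8 are the two carbons of ethene, and C8-C7 rises to a double bond. The formal charges on S5 and C9 are both absent from the sulfide. The five centres of the class are C9, H8, C8, C7 and S5.

Throughout this class one molecule becomes two; a reaction energy here is the product side's energy less the reactant side's, taken between the separate, relaxed molecules of the two sides; energies, geometries and harmonic frequencies alike come from B3LYP-D3(BJ)/def2-SVP, gas phase; 298.15 K, every species an ideal gas at 1 atm; the entropy term means minus the temperature times the entropy of the product side less that of the reactant side, so lost entropy shows as a plus.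

This step's reaction energy: -30.5 kcal/mol in electronic energy, -42.3 kcal/mol in free energy; the correction is -11.8 kcal/mol.

The entropy term alone comes to -10.8 kcal/mol: two molecules move and turn freely where one did, and what was vibration is now free motion; the remaining -1.0 kcal/mol of the correction comes from zero-point energy and thermal enthalpy.

For the 8,900 computed steps of whatever class in which one molecule becomes two, the largest with 27 non-hydrogen atoms, the middle one of the corrections is -15.2 kcal/mol; four in five stay between -17.1 kcal/mol and -13.4 kcal/mol; without a class to go by, the rule by the count of molecules gives the estimate: the electronic reaction energy less 15.2 kcal/mol, with a margin of 1.9 kcal/mol. That margin comes from the steps counted, most of which lose a small molecule, and does not hold for every class: many steps that split a molecule take off about 18 kcal/mol.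

Taken by itself, this class has 62 counted steps with a median correction of -13.0 kcal/mol, and -13.9 kcal/mol to -12.0 kcal/mol holds four in five; the step told here stands over that range.

The class's own rule puts the reaction energy in free energy of a further step of the class at its electronic reaction energy less 13.0 kcal/mol, margin 1.0 kcal/mol, that range's farthest reach from its median, which covers at least four in five of the counted steps; a margin here is on the correction alone, not on the reaction energy's own accuracy.

This step by the count of molecules: -45.7 kcal/mol, against -42.3 kcal/mol from the calculation, a gap of 3.4 kcal/mol, outside the count's margin of 1.9 kcal/mol.

The class's rule on this step: -30.5 kcal/mol less 13.0 kcal/mol gives -43.5 kcal/mol, which lies 1.2 kcal/mol from the computed -42.3 kcal/mol, outside the class's margin of 1.0 kcal/mol; of the two the class's rule lands nearer.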